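A: The bonds to name in `C[C:6]1=[C:9](c2ccc(C#N)cc2)[O:5][C:8](=[O:1])[C:4]1=[O:3]>>C[C:6]([C:9](c1ccc(C#N)cc1)=[O:5])=[C:4]=[O:3].[C-:8]#[O+:1]` are O5-C8 and C8-C4: both break, and no bond forms between atoms that start unbonded.

B: Both of them sit at C8. What is bonded to that carbon in the reactant?

A: Three atoms: O1, O5 and C4. C8 is the ester carbon of the ring, with O1 as its carbonyl oxygen, and those two atoms leave as carbon monoxide.

B: Walk me round the ring that they leave.

A: The reactant is a five-membered ring with one oxygen in it. O5 joins C8 to C9, C9 carries the aryl ring with its cyano group, C6 carries the methyl group and is double-bonded to C9, and C4 is a ketone carbon bearing O3, bonded to both C6 and C8.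

B: What is left of that ring once C8 has gone?

A: An open chain. O5 stays on C9 alone, O5-C9 rises to a double bond, and C6-C9 drops to a single bond. C9 is then a ketone carbon bearing the aryl ring.

B: And at the other end of the broken ring?

A: C4 has lost its link to C8, and C4-C6 rises to a double bond. O3 stays double-bonded to C4, and the chain carries a ketene: C6 double-bonded to C4, and C4 double-bonded to O3. C6 holds the methyl group, the ketene carbon C4 and the ketone carbon C9.

B: What becomes of C8-O1?

A: It goes from the double bond of the ring's carbonyl to the triple bond of carbon monoxide, drawn with a formal minus on C8 and a formal plus on O1. The methyl group and the aryl ring with its cyano group have no bond among the changes.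

B: How high is the barrier to losing C8 and O1 from the ring?

A: Each number in a solvent rests on single points at the gas-phase geometries, in electronic energy at B3LYP-D3(BJ)/def2-SVP, and is set against the gas phase; the barrier is counted from the minimum at the reactant end of the path; up to 0.5 kcal/mol counts as about the same.

A: In the calculation, this loss of carbon monoxide has a barrier of 34.9 kcal/mol in the gas phase.

B: In the conductor-like model acetonitrile raises the barrier by 3.0 kcal/mol and toluene raises it by 1.6 kcal/mol.

A: In SMD acetonitrile raises the barrier by 4.5 kcal/mol and toluene raises it by 2.8 kcal/mol.

B: The two continuum models part most for acetonitrile: SMD gives a barrier 1.5 kcal/mol higher than the conductor-like model.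

A: The charges are IAO charges.

B: C4, C6, C8, C9 and O5 are the atoms of the ring as drawn and O1 and O3 are the carbonyl oxygens on C8 and C4; O5-C8 and C8-C4 break, O5-C9 and C4-C6 rise to double bonds, C6-C9 drops to a single bond, and C8-O1 becomes a triple bond.

A: Signs aside, the labelled atoms bear about as much charge at the transition state as at the reactant end of the path.

B: Take 100 steps computed alike whose labelled atoms bear about as much charge, signs aside, at the transition state: acetonitrile in the conductor-like model lowers the barrier in 48 of them, leaves it about the same in 35 and raises it in 17; this step is among the 17 with the higher barrier; in SMD acetonitrile raises this step's barrier.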